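Which difference in the barrier do two kinds of calculation give for this step, and what do I allow for on a next one like it?

Start with the groups on the reacting atoms. In `C[C@@H:2]([OH:9])[C@@H:7]([CH3:4])C#N`, an open chain of four carbons, C2 carries a hydroxyl group, a methyl group and one hydrogen, and its neighbour C7 carries a cyano group, one hydrogen and the methyl carbon C4. The hydroxyl oxygen is O9 and its hydrogen is H9, and H4 is one of the three hydrogens on C4. The whole step as drawn is `C[C@@H:2]([OH:9])[C@H:7](C#N)[CH3:4]>>C[CH:2]=[O:9].N#C[CH:7]=[CH2:4].[H][H]`.

In this step, as in every member of its class, a hydrogen-hydrogen bond forms, a carbon-carbon bond breaks, a carbon-hydrogen bond breaks, a hydrogen-oxygen bond breaks, a carbon-carbon single bond becomes a double bond and a carbon-oxygen single bond becomes a double bond; the members are steps that start from one molecule, all from two public data sets and recomputed here. Of a structure only the changing bonds, and which of them have an atom in common, decide on membership; 8 non-hydrogen atoms is the largest member's size.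

One molecule comes apart into three here. C2-C7 breaks, O9-H9 breaks at the hydroxyl group, and C4-H4 breaks at the methyl carbon. H9-H4 forms, and these two atoms leave as dihydrogen, `[H][H]`. C2-O9 rises to a double bond, and C2 is now the carbonyl carbon of acetaldehyde, `C[CH:2]=[O:9]`, bearing its methyl group and one hydrogen. C7-C4 rises to a double bond in acrylonitrile, `[CH2:4]=[CH:7]C#N`, where C7 bears the cyano group and one hydrogen and C4 is a methylene end. At the saddle point, the reacting atoms C2, C7, C4, H4, H9 and O9 form a ring of six atoms.

Counted from the minimum at the reactant end of the path: electronic energies, gas phase, geometries from B3LYP-D3(BJ)/def2-SVP throughout. This step's barrier is 78.2 kcal/mol at B3LYP/def2-SVP and 77.1 kcal/mol at B3LYP-D3(BJ)/def2-SVP: it moves by -1.1 kcal/mol. The 42 steps of its class computed alike show -1.5 kcal/mol in the median for that change, eight of ten between -1.9 kcal/mol and -1.1 kcal/mol: this step lies at the upper edge of that span. For a next step computed alike expect the barrier at B3LYP-D3(BJ)/def2-SVP within 0.4 kcal/mol of its barrier at B3LYP/def2-SVP plus the class's median: eight of ten or more of the counted steps lay inside. On this step itself the barrier at B3LYP/def2-SVP lies 1.1 kcal/mol from the one at B3LYP-D3(BJ)/def2-SVP; the median added brings it to 76.7 kcal/mol, 0.4 kcal/mol away: within the allowance. This step is itself among the 42 steps counted. On the same geometries the more reliable ωB97M-V/def2-TZVP gives this step a barrier of 88.3 kcal/mol.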